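What does the transition state of this step look like, and how high does it stand? Here is the step as drawn: `FC(F)(c1[c:6]([nH:7]c(n(c1)COCCOC(C)=O)=O)=[O:8])F.C[OH:2]>>O=c1n(cc([c:6]([n:7]1)[OH:8])C(F)(F)F)COCCOC(=O)C.C[OH:2]`. In kind, the step is a proton shift from a nitrogen to the oxygen of the carbonyl group beside it, with methanol carrying the proton.

Read the structures with me. In the substrate, H7 sits on the ring nitrogen N7, and O8 is the carbonyl oxygen on the neighbouring atom C6. The methanol brings O2, with H2 on it. What has to change? O8-H2 forms and H7-O2 forms, while N7-H7 breaks and H2-O2 breaks. So O2 gives up H2 and takes H7, and the products hold a methanol again. What sits next to the reacting atoms? The trifluoromethyl group stands on the ring carbon beside C6, and the other neighbour of N7 is a second carbonyl carbon. In the product, O8 is a hydroxyl oxygen on C6, and N7 carries no hydrogen.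

So you have two hydrogens in motion between three heavy atoms. At the transition state, is each hydrogen nearer its old partner or its new one? Look at the reactant: the computation yields N7-H7 at 1.03 Å at the reactant end of the path and an H2-O2 distance of 0.97 Å at the path's reactant end. Now the saddle point, where you find O8-H2 of length 1.37 Å and H7-O2 at 1.09 Å and N7-H7 at 1.48 Å and H2-O2 at 1.10 Å at the transition state. In the product, the computed structure has O8-H2 of length 1.00 Å at the path's product end and an H7-O2 distance of 0.97 Å at the product end of the path.

How far has each bond changed? For this question, the bond orders are Wiberg values, computed with GFN2-xTB. Around H2 you find an H2-O2 bond order of 0.57 at the saddle and an O8-H2 bond order of 0.26. Around H7 you find an N7-H7 bond order of 0.22 and an H7-O2 bond order of 0.63. And what of the bonds at C6? There you find a C6-N7 bond order of 1.31 and a C6-O8 bond order of 1.44.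

Now the energies. A neural network potential named OrbMol v2 gave the geometries and energies. The potential mimics ωB97M-V with def2-TZVPD. Every electronic energy carries a correction from a small network taught on similar steps at the potential's target DFT level. For what comes now, the scale is gas-phase free energy (298 K, 1 atm, low modes after Grimme), from the partners' complex. How high does the transition state stand? The step has a barrier of 14.6 kcal/mol. And where does the step finish? On the product side you have an 8.2 kcal/mol reaction energy from start to end of the path, where the products stay together as one complex. Just one starting conformer and arrangement of the partners was followed. Thermal terms stem from the potential without the correction.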